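How high is the barrier when this aldehyde adds to this diene along the endo path, and how high along the exo path?

Let us begin with what the drawing tells you, before any energy comes in: `C1C[C:5](=[CH2:6])[C:9]1=[CH2:1].FC[CH:8]=[O:4]>>FC[C@H:8]1[CH2:1][C:9]2=[C:5](CC2)[CH2:6][O:4]1`. Take the diene, `C1C[C:5](=[CH2:6])[C:9]1=[CH2:1]`. Its two methylene ends are C1 and C6. C1 is double-bonded to C9, C6 is double-bonded to C5, and C9 and C5 are bonded to each other inside a four-membered ring, whose other two ring atoms are plain methylene carbons. Only hydrogen sits on C1 and C6. Now the partner, `FC[CH:8]=[O:4]`. Its reacting atoms are the carbonyl pair C8 and O4, and C8 carries one hydrogen and a fluoromethyl group. The fluorine stands one carbon away from a reacting atom.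

Now count what must change. Two bonds form: C1-C8 and C6-O4. C8-O4 drops to a single bond, C1-C9 and C5-C6 drop to single bonds, and C9-C5 rises to a double bond. The result is `FC[C@H:8]1[CH2:1][C:9]2=[C:5](CC2)[CH2:6][O:4]1`, in which a new six-membered ring, holding O4, C6, C5, C9, C1 and C8, is fused to the four-membered ring.

Where is the fork, then? Both paths make these same bonds and end in this same product. They part by name: at the transition state the reacting atoms form a ring of six atoms in each, one path being called endo and the other exo.

The forecaster reasoned that a carbonyl partner would offer no pi system on its substituent for any endo attraction. The forecaster argued that the endo approach would bring the fluoromethyl group into contact with the methylene hydrogens on the four-membered ring. It thought that the exo approach would aim the group into open space. It reasoned that a weak attraction between the carbon-fluorine bond and the diene could offset part of that cost. The forecaster expected that the exo transition state would lie lower by only a small margin since the competing effects would nearly cancel.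

Energies are given in electronic energy at ωB97M-V/def2-TZVP//B3LYP-D3(BJ)/def2-SVP in the gas phase and a barrier is counted from the separated molecules, unless something else is named. On the ordering of the two paths, the blind forecast that the exo path would have the lower barrier does not hold: the barrier in electronic energy above the separated molecules at ωB97M-V/def2-TZVP//B3LYP-D3(BJ)/def2-SVP in the gas phase on the endo path, 21.5 kcal/mol, is lower than that on the exo path, 23.2 kcal/mol. The blind forecast of 1.2 kcal/mol for the gap by which the exo path would lie below the other, both barriers taken in electronic energy above the separated molecules at ωB97M-V/def2-TZVP//B3LYP-D3(BJ)/def2-SVP in the gas phase, came out 2.9 kcal/mol too large.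

Putting the two paths next to each other, the barrier in electronic energy above the separated molecules at ωB97M-V/def2-TZVP//B3LYP-D3(BJ)/def2-SVP in the gas phase of the endo path lies 1.7 kcal/mol below that of the exo path. Stated as a verdict on the pair, the endo path is favoured over the exo path, of the paths computed.

Next, what do the two transition states look like? To talk about how far a bond has come we need a measure: by bond order is meant the Wiberg bond order in the IAO basis, by charge the IAO charge, at B3LYP-D3(BJ)/def2-SVP. Where does each saddle point stand between reactants and product? The transition state is central in both paths. Of the two new bonds, which has come further at each saddle point? At the exo transition state, C1-C8 is further along than C6-O4, and at the endo transition state, C6-O4 is less advanced than C1-C8.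

Now set the forming bonds and their end atoms beside each other across the two paths: the two paths are about the same in the share of its change in bond order that C1-C8 has made, the share of its change in bond order that C6-O4 has made, the charge on C1, the charge on C6, the charge on C8 and the charge on O4, all at the transition state. Both paths end in the same product, and here the reaction energy in electronic energy between the separate, relaxed molecules of the two sides at ωB97M-V/def2-TZVP//B3LYP-D3(BJ)/def2-SVP in the gas phase on the exo path, -26.2 kcal/mol, and that on the endo path, -26.2 kcal/mol, are about the same. Last, the geometries' own level has its pair of barriers too: the barrier in electronic energy above the separated molecules at B3LYP-D3(BJ)/def2-SVP in the gas phase on the endo path, 15.0 kcal/mol, is lower than that on the exo path, 17.3 kcal/mol.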